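Student: A paper quotes one barrier for this cycloaddition; how far does that number depend on the level named beside it?

Let us begin with the two molecules as drawn. The diene `N#C[C:9]([CH:4]=[CH2:7])=[CH2:6]` has four carbons in a row, C7, C4, C9 and C6, with methylene groups at the two ends, C7 and C6. A cyano group sits on the inner carbon C9, next to C6, while C4 bears only hydrogen. The partner `CN1C(=O)[CH:1]=[CH:8]C1=O` is a five-membered imide ring with a methyl group on nitrogen; its reacting carbons C1 and C8 are joined by a double bond, and each of them stands next to a carbonyl group.

The product `CN1C(=O)[C@H:1]2[CH2:7][CH:4]=[C:9](C#N)[CH2:6][C@H:8]2C1=O` tells us what must happen. C7-C1 forms and C6-C8 forms. C7-C4 drops to a single bond, C9-C6 drops to a single bond, and C1-C8 drops to a single bond, while C4-C9 rises to a double bond. At the saddle point the reacting atoms form a ring of six atoms, and its shape is endo. The saddle point and the minima on both sides were optimised at B3LYP-D3(BJ)/def2-SVP in the gas phase; every other level is a single point on those geometries.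

What is open, then? How high is the barrier at the geometry's own level? What do the other two levels give for it? And how many kilocalories separate each of them from the starting value?

A convention comes before any energy: energies are given in electronic energy at B3LYP-D3(BJ)/def2-SVP in the gas phase, unless something else is named, and a barrier is counted from the separated molecules.

Now the barriers, one level after another: on the geometries optimised at B3LYP-D3(BJ)/def2-SVP, the saddle point's and those of the minima on both sides, the barrier in electronic energy above the separated molecules in the gas phase comes to 4.5 kcal/mol at B3LYP-D3(BJ)/def2-SVP, 8.9 kcal/mol at B3LYP-D3(BJ)/def2-TZVP and 13.5 kcal/mol at ωB97X-D/def2-TZVP.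

The reaction energies get a paragraph of their own. At the geometry's own level the calculation finds a reaction energy in electronic energy between the separate, relaxed molecules of the two sides at B3LYP-D3(BJ)/def2-SVP in the gas phase that comes to -52.1 kcal/mol. Next comes a reaction energy in electronic energy between the separate, relaxed molecules of the two sides at B3LYP-D3(BJ)/def2-TZVP//B3LYP-D3(BJ)/def2-SVP in the gas phase that comes to -43.9 kcal/mol. The third level yields a reaction energy in electronic energy between the separate, relaxed molecules of the two sides at ωB97X-D/def2-TZVP//B3LYP-D3(BJ)/def2-SVP in the gas phase that comes to -51.8 kcal/mol.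

Only now the shifts of the barrier, in the same order of levels. Set against B3LYP-D3(BJ)/def2-SVP, B3LYP-D3(BJ)/def2-TZVP//B3LYP-D3(BJ)/def2-SVP raises the barrier, counted from the separated molecules, by 4.4 kcal/mol, both in electronic energy in the gas phase. Set against B3LYP-D3(BJ)/def2-SVP, ωB97X-D/def2-TZVP//B3LYP-D3(BJ)/def2-SVP raises the barrier, counted from the separated molecules, by 9.0 kcal/mol, both in electronic energy in the gas phase.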